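How far off was a forecast made from the bare structures of this substitution?

Let us begin with what the forecaster could see: the drawn structures, the two bonds that change, and the conditions of the calculation. It could see no computed number at all, neither an energy nor a distance. Here is the reaction, with labels on the reacting atoms: `O=c1n(c([c:4](nc1Cl)[Cl:8])-c1ccc(C(OC)=O)cc1)-c1ccccc1.C[S-:9]>>[c:4]1([S:9]C)c(-c2ccc(C(OC)=O)cc2)n(c(c(n1)Cl)=O)-c1ccccc1.[Cl-:8]`. In kind, the step is an attack by an anionic nucleophile on an aromatic carbon that bears a halogen. Read the two sides against each other. On the left C4 carries Cl8, and on the right it carries S9. C4-S9 forms and C4-Cl8 breaks. The second chlorine stays on the ring.

Now put yourself in the forecaster's place. The forecaster judged the ring to be electron-poor. It thought of the thiolate as a soft, fairly stabilised anion and of chloride as a good leaving group. The forecaster expected a single dominant transition state. It expected the sulfur bond to be substantially formed there and the chlorine bond to be moderately stretched. The forecaster reasoned that chloride should have begun to leave without being gone. For the height of the barrier, the forecaster reasoned that the ring should have little stabilisation to lose and that the strongly polarised anion should attack with ease.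

Now the calculation. OrbMol v2 (a neural network potential) yielded both energies and geometries. Throughout what comes, barriers start from the complex of the two partners, in gas-phase electronic energy. For this attack of sulfur on C4, the computation finds a 20.9 kcal/mol barrier. The blind forecast of 10.0 kcal/mol for the barrier lay 10.9 kcal/mol too low. For the step as a whole, the computed result is a reaction energy of -32.3 kcal/mol, from start to end of the path, where the products stay together as one complex. The start is one located arrangement of the partners, in one conformer, which need not be the lowest.

Next come the two bonds at the transition state. GFN2-xTB yielded both the charges and the Wiberg bond orders. Take the new bond, C4-S9. The saddle point has C4-S9 with a bond order of 0.38 at the saddle point. Beside that stand a C4-S9 distance of 1.77 Å at the path's end and a C4-S9 distance of 2.31 Å in the transition state. The forecast of 2.15 Å for C4-S9 was 0.16 Å too short.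

Now C4-Cl8, the bond that breaks. Here the computed structure shows C4-Cl8 with a bond order of 0.92. Its distances are a C4-Cl8 distance of 1.74 Å in the path's first minimum and a C4-Cl8 distance of 1.79 Å at the saddle point. The forecast of 1.98 Å for C4-Cl8 turned out 0.19 Å too long. The potential imitates ωB97M-V with def2-TZVPD. A fit to DFT on related steps lowered the energy of the saddle point by three tenths of a kcal/mol.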